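The forecaster could see the drawn structures, the bonds that change and the level of theory, and it could see no number from the calculation. The step on the page is `CC(C)=[C:6]1[O:3][C:1](=O)[C@H:2]1C(=O)C(F)(F)F>>CC(C)=[C:6]=[CH:2]C(=O)C(F)(F)F.O=[C:1]=[O:3]`. The step drawn here, read from left to right, is a loss of carbon dioxide from a 4-alkylidene beta-lactone to an allene.

Start with the drawing. The reactant is a four-membered ring. Going round it one meets C6, O3, C1 and C2. C1 carries a second oxygen as a carbonyl group, so C1, O3 and that oxygen make up the carbon dioxide that leaves. Outside the ring, C6 is double-bonded to a carbon with two methyl groups. C2 carries one hydrogen and a trifluoroacetyl group. Two ring bonds break, C2-C1 and O3-C6. C2-C6 rises to a double bond, and with the double bond already on C6 that makes the allene. C1-O3 rises to a double bond as well, which finishes the carbon dioxide. The trifluoroacetyl group and the two methyl groups come through the step untouched, one set on each end of the allene.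

The forecaster reasoned that positive charge would build on C6 as O3-C6 stretched. It mistakenly expected the double bond on C6 to spread that charge out, though such a charge would be vinylic, in an orbital at right angles to that π bond. It expected the trifluoroacetyl group to stabilise the negative charge growing on C2 as C2-C1 weakened. The forecaster concluded that both groups would bring the barrier down from that of an unsubstituted lactone, and it guessed a figure for this one on that footing. The forecaster guessed a length for each of the two breaking bonds at the transition state. It pictured both bonds partly broken with the products not yet formed, so it expected the transition state to sit in the middle of the path.

Three things are worth asking of the calculation: how far apart the ring atoms stand at the saddle point, how high that point lies, and how far along the path it sits. The shape of the path comes before all of these. The path has a single stage, and the saddle point carries a single imaginary frequency of 805i cm-1.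

Now the distances. The ring's carbon-carbon bond starts with a C2-C1 distance of 1.56 Å at the reactant end of the path. The optimised saddle point has a C2-C1 distance of 2.00 Å at the transition state. The forecast of 1.95 Å for C2-C1 came out 0.05 Å too short, which counts as a hit. The ring's carbon-oxygen bond starts with an O3-C6 distance of 1.42 Å at the reactant end of the path. At the saddle point the structure has an O3-C6 distance of 1.93 Å at the transition state. The forecast of 2.10 Å for O3-C6 came out 0.17 Å too long.

How high is the saddle point? Unless something else is named, an energy here is an electronic energy at ωB97M-V/def2-TZVP on geometries from B3LYP-D3(BJ)/def2-SVP in the gas phase, and a barrier is counted from the reactant at its lowest located minimum. The barrier in electronic energy above the reactant at its lowest located minimum in the gas phase, always with the saddle point and the minima on both sides as optimised at B3LYP-D3(BJ)/def2-SVP, comes to 37.5 kcal/mol at B3LYP-D3(BJ)/def2-SVP, 41.2 kcal/mol at ωB97X-D/6-311+G(d,p), 45.4 kcal/mol at ωB97X-D/def2-SVP, 42.2 kcal/mol at ωB97X-D/def2-TZVP and 41.2 kcal/mol at ωB97M-V/def2-TZVP. The blind forecast of 30.0 kcal/mol for the barrier in electronic energy above the reactant at its lowest located minimum at ωB97M-V/def2-TZVP//B3LYP-D3(BJ)/def2-SVP in the gas phase came out 11.2 kcal/mol too low. The step as a whole comes with a reaction energy in electronic energy between the separate, relaxed molecules of the two sides at ωB97M-V/def2-TZVP//B3LYP-D3(BJ)/def2-SVP in the gas phase that comes to -6.3 kcal/mol. The medium gets its own check. Going from the gas phase to the SMD (solvation model based on density) continuum model of acetonitrile at B3LYP-D3(BJ)/def2-SVP, in electronic energy, moves the barrier, counted from the reactant at its lowest located minimum, by 0.1 kcal/mol, which counts as about the same. Going from the gas phase to the SMD (solvation model based on density) continuum model of toluene at B3LYP-D3(BJ)/def2-SVP, in electronic energy, moves the barrier, counted from the reactant at its lowest located minimum, by 0.1 kcal/mol, which counts as about the same.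

That leaves the question of where on the path the saddle point sits. Bond orders are Wiberg bond orders in the IAO basis and charges are IAO charges, at B3LYP-D3(BJ)/def2-SVP. The two ring bonds that stay in place carry a bond order of 1.24 for C2-C6 at the transition state and a bond order of 1.48 for C1-O3. For the two breaking bonds, the bond order of C2-C1 at the transition state, 0.36, and that of O3-C6, 0.33, are about the same. The motion across the saddle point is shared out as well. Of the stretching of the two breaking bonds in the imaginary mode, C2-C1 makes up 58%. Of the stretching of the two breaking bonds in the imaginary mode, O3-C6 makes up 42%. Measured against both ends of the path, C2-C1 has made 59% of its change in bond order at the transition state, and O3-C6 has made 65% of its change in bond order. On average the two breaking bonds stand at 62% of their change in bond order. The blind forecast that the transition state would be central does not hold: this is a late transition state.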